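Begin at the reactant end of the path, with the molecule as drawn, `[N-:7]=[N+:5]=[N:4][C:6](=O)[C:8]1(c2ccccc2F)CC1`, and ask what is actually there. C6 is a carbonyl carbon with three neighbours: its oxygen, N4 and C8. N4 carries N5 and N5 carries N7, a chain of three nitrogens with a formal plus charge on N5 and a formal minus charge on N7. C8 carries a benzene ring with a fluorine next to the point of attachment, and it is a member of a saturated ring. That saturated ring has three members.

What does the step ask of these atoms? As drawn, it is `O=[C:6]([N:4]=[N+:5]=[N-:7])[C:8]1(c2ccccc2F)CC1>>[N:7]#[N:5].O=[C:6]=[N:4][C:8]1(c2ccccc2F)CC1`.

The step drawn here, read from left to right, is a Curtius rearrangement.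

Compare the two sides atom by atom. C8-N4 forms, between two atoms that are not neighbours in the reactant. C8-C6 breaks and N4-N5 breaks, which makes two bonds lost and one new. C6-N4 rises to a double bond. N5-N7 becomes the triple bond of the nitrogen molecule that leaves, `N#N`. The other fragment, `O=[C:6]=[N:4][C:8]1(c2ccccc2F)CC1`, keeps both rings on C8 and the oxygen on C6.

Some things have to be known now, and the drawing supplies none of them. Is there a stop on the way from one end to the other? Where does the transition state lie? How high is it? And do the bonds change together, or one after the other?

Every answer needs its conventions. For heights, barriers are counted from the minimum at the reactant end of the path; unless something else is named they are given in electronic energy, in the gas phase, at B3LYP-D3(BJ)/def2-SVP. For the bonds, the charges are IAO charges and the bond orders are of Wiberg's kind, in the IAO basis.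

Take the question of a stop on the way. The path has a single stage.

Where that passage crests is the next matter. The transition state comes at 22% of the stretch of the path in which the bonds change, and judged by how far the bond changes have come, the transition state is early.

How high is the crest? The calculation gives a 38.2 kcal/mol barrier in electronic energy above the minimum at the reactant end of the path at B3LYP-D3(BJ)/def2-SVP in the gas phase. Beside it stands a 30.8 kcal/mol barrier in electronic energy above the minimum at the reactant end of the path at ωB97M-V/def2-TZVP//B3LYP-D3(BJ)/def2-SVP in the gas phase.

A height leaves the atoms unseen. Look now at three distances in the molecule: N4-N5 towards the leaving nitrogen, C8-C6 towards the carbonyl carbon, and C8-N4, the contact that has to become a bond. 25% into the stretch of the path in which the bonds change, the electronic energy at B3LYP-D3(BJ)/def2-SVP in the gas phase stands at 38.0 kcal/mol above the minimum at the reactant end of the path; C8-N4 is 2.14 Å long (bond order 0.19), C8-C6 is 1.60 Å long (0.73), N4-N5 is 1.82 Å long (0.42).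

The sequence is a separate question, and a sceptic wants it answered for the whole path. The bond to the leaving nitrogen is the one to compare with the other two. Along the path N4-N5 changes before C8-N4, and along the path C8-C6 lags behind N4-N5.

And the pair at C8, do they keep pace with one another? Along the path C8-C6 and C8-N4 change together.

How far apart do these changes lie, in numbers? N4-N5 reaches half of its change at 16% of the stretch of the path in which the bonds change; C8-C6 reaches half of its change at 42% of that stretch; C8-N4 reaches half of its change at 47% of that stretch.

What remains to be looked at is C8, whose partner is C6 in the reactant and N4 in `O=[C:6]=[N:4][C:8]1(c2ccccc2F)CC1`. How do the same bonds stand towards the close of the stretch? 98% into the stretch of the path in which the bonds change, the electronic energy at B3LYP-D3(BJ)/def2-SVP in the gas phase stands at 27.1 kcal/mol below the minimum at the reactant end of the path; C8-N4 is 1.49 Å long (bond order 0.88), C8-C6 is 2.12 Å long (0.05), N4-N5 is 2.76 Å long (0.01). The point at 98% of that stretch is not the path's end: its energy stands 17.2 kcal/mol above the minimum at the product end of the path. The step has a reaction energy of -44.3 kcal/mol in electronic energy between the minima at the two ends of the path at B3LYP-D3(BJ)/def2-SVP in the gas phase. For steps of this kind the more reliable ωB97M-V/def2-TZVP puts the reaction energy about 8 kcal/mol lower than B3LYP-D3(BJ)/def2-SVP does, which would make it about -52 kcal/mol for this step.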